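The forecaster's first thought, on seeing the two molecules, was that a ring of electrons should carry the whole change. I follow that thought before I look at anything else.

Let me set the pieces out. The reaction is `N[CH:9]=[O:6].[OH:2][CH:1]=[CH2:4]>>N[CH:9]([OH:6])[CH2:4][CH:1]=[O:2]`. To name the molecules: partner A is `[CH2:4]=[CH:1][OH:2]`, which bears C1, O2, C4 and H2, and partner B is `N[CH:9]=[O:6]`, which bears O6 and C9. From the drawing I read what has to happen. C9-C4 forms. O6-H2 forms. O2-H2 breaks. C4, C1, O2, H2, O6 and C9 are the reacting atoms, and they close a ring of six at the saddle point. An amino group sits on C9. The product carries a hydroxyl group on C9 and an aldehyde at C1.

Now the forecaster's reasoning, step by step. The forecaster reasoned that the amino group on C9 feeds electron density into the neighbouring carbonyl group. It reasoned that this should make O6 a willing taker of the proton, and that it should make C9 a reluctant target for carbon. The forecaster concluded that joining the two carbons would be the costly part. The forecaster judged the enol carbon to be no strong nucleophile. It thought that neutral partners, with no acid or base to help, should face a demanding climb from their complex. That was the route to its barrier.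

Then the geometry. The forecaster pictured a proton passing between two oxygens in a six-membered arrangement. It expected such a proton to sit close to the midpoint at the saddle. It reasoned that O6 should be the more basic of the two oxygens, so that the proton should lie slightly past midway toward O6. Its two numbers, as committed, would nonetheless leave the proton a touch closer to O2. The forecaster argued that the deactivated carbon should make the changes run fairly evenly, and that the saddle point should therefore stand about midway between reactant and product.

That is all I take from the forecast. Now I go to the calculation, one question at a time.

I start with the proton, where it leaves. The optimised reactant end has O2-H2 measuring 0.99 Å at the reactant end of the path. At the saddle point I find O2-H2 measuring 1.36 Å at the transition state. On this stretch, the forecast of 1.20 Å for O2-H2 is 0.16 Å shorter than the calculated value.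

Next, where the proton arrives. The same structure shows O6-H2 measuring 1.10 Å, and the path ends with O6-H2 measuring 0.97 Å at the product end of the path. The blind forecast of 1.25 Å for O6-H2 at the transition state is 0.15 Å longer than the calculated value and counts as a hit.

The carbon-carbon contact comes next. The computed saddle point has C9-C4 measuring 2.21 Å, against C9-C4 measuring 1.55 Å at the product end of the path.

Lengths alone do not tell me how far each bond has gone. I need bond orders. A word on what they are: bond orders are Wiberg bond orders in the IAO basis, at B3LYP-D3(BJ)/def2-SVP. For the carbon pair, C9-C4 has covered 38% of the way to its product bond order at the transition state. For the arriving proton, O6-H2 has covered 64% of the way to its product bond order. For the departing one, O2-H2 has covered 64% of the way to its product bond order. The changes thus run less evenly than the forecaster expected, with the proton transfer ahead of the carbon-carbon bond. Over all of them, on average the three forming and breaking bonds stand at 55% of their change in bond order. As to where the saddle stands on the path, the blind forecast that the transition state would be central holds: this is a central transition state.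

What remains is the energy. The convention comes before the number: the level is M06-2X/def2-TZVP//B3LYP-D3(BJ)/def2-SVP in the gas phase and the energies are given in electronic energy, unless something else is named; a barrier is counted from the complex of the two partners. The two ends of the path are separated by a reaction energy in electronic energy between the minima at the two ends of the path at M06-2X/def2-TZVP//B3LYP-D3(BJ)/def2-SVP in the gas phase that comes to 3.5 kcal/mol. How high is the climb between them? The calculation finds a 30.1 kcal/mol barrier in electronic energy above the complex of the two partners at M06-2X/def2-TZVP//B3LYP-D3(BJ)/def2-SVP in the gas phase. Set against that height, the blind forecast of 33.0 kcal/mol for the barrier in electronic energy above the complex of the two partners at M06-2X/def2-TZVP//B3LYP-D3(BJ)/def2-SVP in the gas phase lies 2.9 kcal/mol over the calculated value.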